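`C[CH:9]=O.C[C:3](C)=[C:6](N)O`

Two bonds have to be made, C3-H9 and C6-C9, and one has to be broken, C9-H9, in this reaction: `C[CH:9]=O.C[C:3](C)=[C:6](N)O>>C[C:9](=O)[C@:6](N)(O)[CH:3](C)C`. And C6-C3? It drops to a single bond. Read the left side with me. In `C[CH:9]=O`, C9 carries the carbonyl oxygen, a methyl group and H9. In `C[C:3](C)=[C:6](N)O`, C3 carries two methyl groups, and C6 carries an amino group and a hydroxy group. Where does H9 go? Look at the right side, `C[C:9](=O)[C@:6](N)(O)[CH:3](C)C`: the former H9 is bonded to C3, and C9, a carbonyl carbon on both sides of the arrow, is bonded to C6. All of this is one step: at the saddle point the reacting atoms form a ring of four atoms, C3, C6, C9 and H9.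

The saddle point and the minima on both sides were optimised at B3LYP-D3(BJ)/def2-SVP. Every other level in this case is a single point on those geometries. Two things are open for you. How high is this saddle point? And how far does its barrier differ from level to level? The level is B3LYP-D3(BJ)/def2-SVP in the gas phase and the energies are given in electronic energy, unless something else is named; a barrier is counted from the separated molecules.

Take the differences before the barriers themselves. Start with the level that keeps the basis set of the geometry's own level: going from B3LYP-D3(BJ)/def2-SVP to B3LYP/def2-SVP//B3LYP-D3(BJ)/def2-SVP, in electronic energy in the gas phase, raises the barrier, counted from the separated molecules, by 7.2 kcal/mol. Now bring in a different basis set: going from B3LYP-D3(BJ)/def2-SVP to M06-2X/def2-TZVP//B3LYP-D3(BJ)/def2-SVP, in electronic energy in the gas phase, raises the barrier, counted from the separated molecules, by 4.7 kcal/mol. The last level uses that basis set too: going from B3LYP-D3(BJ)/def2-SVP to ωB97M-V/def2-TZVP//B3LYP-D3(BJ)/def2-SVP, in electronic energy in the gas phase, raises the barrier, counted from the separated molecules, by 3.3 kcal/mol.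

And the barriers? For the geometry's own level, the calculation gives a 35.4 kcal/mol barrier in electronic energy above the separated molecules at B3LYP-D3(BJ)/def2-SVP in the gas phase. The single points come next in the same order, and the first of them yields a 42.6 kcal/mol barrier in electronic energy above the separated molecules at B3LYP/def2-SVP//B3LYP-D3(BJ)/def2-SVP in the gas phase. The second brings a 40.0 kcal/mol barrier in electronic energy above the separated molecules at M06-2X/def2-TZVP//B3LYP-D3(BJ)/def2-SVP in the gas phase. The third comes out with a 38.7 kcal/mol barrier in electronic energy above the separated molecules at ωB97M-V/def2-TZVP//B3LYP-D3(BJ)/def2-SVP in the gas phase.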